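In `COC[C:6]([CH-:8][N+:7](C)=[CH2:9])=[C:10](C)[CH3:1]>>COC/[C:6](=[CH:8]/[N:7](C)[CH3:9])[C:10](C)=[CH2:1]` the bond to be made is H1-C9 and the bond to be broken is H1-C1. As drawn, from left to right, this step is a [1,6] shift of hydrogen from a methyl group, cis to the dipole on the far carbon of the vinyl group, to the methylene end of a vinyl azomethine ylide, giving an N-methyl-1-aminodiene. The reactant `[CH2:9]=[N+:7](C)[CH-:8][C:6](COC)=[C:10](C)[CH3:1]` has a formal positive charge on N7 and a formal negative charge on C8. N7 bears a methyl group, is joined to C8 and has a double bond to the methylene carbon C9. C8 bears one hydrogen and is joined to C6. C6 bears a methoxymethyl group and has a double bond to C10. C10 bears two methyl groups; C1 is the carbon of one of them, and H1 is one of its three hydrogens. H1 passes from C1 to C9 in the same step, C1-C10 and C6-C8 rise to double bonds, and C10-C6 and N7-C9 drop to single bonds. The product `[CH2:1]=[C:10](C)/[C:6](=[CH:8]\[N:7](C)[CH3:9])COC` has no formal charges: C9 is now a methyl group on N7, which bears two methyl groups, and C1 is a methylene end on C10. Gas phase, electronic energies, barriers from the reactant at its lowest located minimum; the geometries come from B3LYP-D3(BJ)/def2-SVP. This step's barrier is 7.2 kcal/mol at M06-2X/def2-TZVP and 7.1 kcal/mol at ωB97M-V/def2-TZVP: it moves by -0.1 kcal/mol. Over 127 steps of the class, computed alike, that change has a median of -0.6 kcal/mol; its middle eight tenths run from -1.2 kcal/mol to 0.0 kcal/mol: this step lies inside that span. What carries over to a next step computed alike is the barrier at M06-2X/def2-TZVP plus the class's median, with an allowance of 0.6 kcal/mol, as an estimate of the barrier at ωB97M-V/def2-TZVP: the sum lay that near in eight of ten or more of the steps counted. Left as they are, this step's two barriers are 0.1 kcal/mol apart; the class's median added gives a sum of 6.6 kcal/mol, 0.5 kcal/mol away: within the allowance; on this step the median added makes the miss larger, not smaller. This step is one of the 127 steps counted.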